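The ring of atoms in which the bonds change has five members at the transition state of the step `C=CC[N+:3](=[CH2:4])[O-:9].O=C1OC[CH:6]=[CH:7]1>>C=CC[N:3]1[CH2:4][C@@H:7]2C(=O)OC[C@@H:6]2[O:9]1`. Three of the five, N3, C4 and O9, come from one partner, and the other two, C6 and C7, come from the second; the transition state is the endo one.

The partner `C=CC[N+:3](=[CH2:4])[O-:9]` is a nitrone: N3 bears a formal positive charge, O9 a formal negative charge, and C4 is a methylene end doubly bonded to N3. An allyl group also stands on N3, and its carbon-carbon double bond is drawn unchanged in the product. The partner `O=C1[CH:7]=[CH:6]CO1` is a lactone whose ring of five atoms contains the ester group and a methylene group. Its one carbon-carbon double bond is C7-C6, with C7 bonded to the carbonyl carbon and C6 bonded to the methylene carbon.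

Reading the two sides of the arrow atom by atom, C4 ends up joined to C7 and O9 ends up joined to C6. So C4-C7 forms and O9-C6 forms in the same step, C4-N3 drops to a single bond, and C7-C6 drops to a single bond. N3-O9 is drawn as a single line on both sides. The formal charges on N3 and O9 are gone in the product `C=CC[N:3]1[CH2:4][C@@H:7]2C(=O)OC[C@@H:6]2[O:9]1`, which has two fused rings: the lactone ring, and a new ring in which N3 is bonded to O9 and which shares C7-C6 with the lactone. C6 and C7 each keep one hydrogen and are stereocentres as drawn.

Each number in a solvent rests on single points at the gas-phase geometries, in electronic energy at B3LYP-D3(BJ)/def2-SVP, and is set against the gas phase; the barrier is counted from the complex of the two partners; up to 0.5 kcal/mol counts as about the same. For this endo transition state the calculation finds a barrier of 14.4 kcal/mol in the gas phase. In acetonitrile the conductor-like model lowers the barrier by 0.1 kcal/mol and SMD lowers it by 0.3 kcal/mol: both count as about the same as in the gas phase. The atoms at issue remain N3, C4, O9, C6 and C7. In toluene the conductor-like model lowers the barrier by 0.1 kcal/mol and SMD leaves it unchanged to the tenth of a kcal/mol: both count as about the same as in the gas phase. The carbonyl carbon of the ester group is bonded to C7 on both sides of the arrow. Between the two solvents in the conductor-like model the barrier differs by 0.0 kcal/mol, which counts as about the same. By charge is meant the IAO charge. The labelled atoms are N3, C4 and O9 of the nitrone and C6 and C7 of the lactone ring, and at them C4-C7 and O9-C6 form, and C4-N3 and C7-C6 each drop to a single bond. At the transition state the labelled atoms bear 0.33 e less charge, signs aside, than at the reactant end of the path. Of every 100 steps computed alike whose labelled atoms bear over 0.10 e less charge, signs aside, at the transition state, acetonitrile in the conductor-like model lowers the barrier in 31, leaves it about the same in 36 and raises it in 33: this step is one of the 36 with about the same barrier; in SMD acetonitrile leaves this step's barrier about the same.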